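`[CH:8]#[N+:7][NH-:1].CCS(=O)(=O)[C:5]#[N:2]`

What does this step join to what, and which bonds are new on the product side? An ethylsulfonyl group sits on C5, next to the triple bond to N2, and one hydrogen each sits on C8 and on N1, in the reaction `[CH:8]#[N+:7][NH-:1].CCS(=O)(=O)[C:5]#[N:2]>>CCS(=O)(=O)[c:5]1[nH:1][n:7][cH:8][n:2]1`. The step drawn here, read from left to right, is a 1,3-dipolar cycloaddition of a nitrile imine to a nitrile. On the left stand two molecules. One, `[CH:8]#[N+:7][NH-:1]`, is the nitrile imine, a chain of three atoms running C8, N7, N1, with C8-N7 drawn as a triple bond, a formal positive charge on N7 and a formal negative charge on N1. The other, `CCS(=O)(=O)[C:5]#[N:2]`, is the nitrile, in which the sulfur of the ethylsulfonyl group is bonded to C5 and N2-C5 is drawn as a triple bond. On the right stands one molecule, `CCS(=O)(=O)[c:5]1[n:2][cH:8][n:7][nH:1]1`, a five-membered ring of three nitrogens and two carbons that bears the ethylsulfonyl group. C8-N2 forms between the end carbon of the nitrile imine and the nitrile nitrogen. N1-C5 forms between the other end of the chain and the nitrile carbon. The atoms of the new ring run C5, N1, N7, C8, N2. C8-N7 and N2-C5 stand in that ring, each drawn as a double bond when the ring is written with localised bonds. No bond is gone from the drawing. The formal charges on N7 and N1 are absent from the product. The geometries come from B3LYP-D3(BJ)/def2-SVP and stay the same at both levels; by reaction energy is meant the difference between the separate, relaxed molecules of the two sides; the comparison is of electronic energies in the gas phase. The reaction energy of this step is -91.9 kcal/mol at M06-2X/def2-TZVP, -93.7 kcal/mol at ωB97M-V/def2-TZVP: a shift of -1.8 kcal/mol. Among the 63 steps counted for this class, shifts run from -3.4 kcal/mol to -1.9 kcal/mol in eight cases of ten, with a median of -2.6 kcal/mol; this step is among those counted and lies over that span. On a further step of the class, the class's rule gives its reaction energy at ωB97M-V/def2-TZVP as the one at M06-2X/def2-TZVP less 2.6 kcal/mol; the margin is 0.8 kcal/mol (how far the span above reaches from its median); that margin is on the change of level alone. For this step the rule yields -91.9 kcal/mol less 2.6 kcal/mol, that is -94.5 kcal/mol, where ωB97M-V/def2-TZVP gives -93.7 kcal/mol, 0.8 kcal/mol away, inside the margin; a step beyond the span's end nearer the median can still lie inside the margin, which is the span's longer side.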